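`C[CH:7](/[CH:1]=[N:5]\[C-:8]=[NH2+])[CH2:9]O`

Let us put the bonds on the board. C9-C8 forms, and C9-C7 breaks. That is the whole of what is made and cut as drawn. The reactant is `C[CH:7](/[CH:1]=[N:5]\[C-:8]=[NH2+])[CH2:9]O` and the product is `C/[CH:7]=[CH:1]\[N:5]=[C:8](\N)[CH2:9]O`.

We read the connectivity off the drawing. C9 is the methylene carbon that carries the hydroxyl group. In the reactant it hangs on C7, which also bears a methyl group and is joined to C1. C1 is doubly bonded to N5, and N5 is joined to C8, the carbon drawn with the negative formal charge; the positive formal charge is drawn on the terminal nitrogen next to it. In the product C9 is attached to C8, and both formal charges are gone from the drawing. The chain C7, C1, N5, C8 stays linked throughout, and the hydroxymethyl group moves from one end of it to the other. Inside the chain, C1-C7 and N5-C8 rise to double bonds, and C1-N5 drops to a single bond; outside it, the bond from C8 to the terminal nitrogen also drops to a single bond.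

What is open? Where on the path does the transition state lie? How high is it? How long are the two bonds to C9 there, and what is their bond order? Do all these changes come in one sweep or in separate stages?

We need two conventions on the board. For the bonding, bond orders are Wiberg bond orders in the IAO basis. For the energies, the level is B3LYP-D3(BJ)/def2-SVP in the gas phase and the energies are given in electronic energy, unless something else is named; a barrier is counted from the minimum at the reactant end of the path.

We start with the shape of the path: along the path the bonds change in one stage. As for the position of the top, judged by how far the bond changes have come, the transition state is central.

Now we walk to the top itself and look at C9, held between the carbon it leaves and the carbon it goes to. There, 38% into the stretch of the path in which the bonds change, the electronic energy at B3LYP-D3(BJ)/def2-SVP in the gas phase stands at 53.4 kcal/mol above the minimum at the reactant end of the path; C9-C8 is 2.35 Å long (bond order 0.35), C9-C7 is 2.21 Å long (0.43). The climb comes out as a barrier of 53.4 kcal/mol in electronic energy above the minimum at the reactant end of the path at B3LYP-D3(BJ)/def2-SVP in the gas phase. With the same geometries, the second functional gives a barrier of 56.8 kcal/mol in electronic energy above the minimum at the reactant end of the path at ωB97M-V/def2-TZVP//B3LYP-D3(BJ)/def2-SVP in the gas phase.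

Each bond to C9 has its own mark on the path. On the forming side, C9-C8 reaches half of its change at 48% of the stretch of the path in which the bonds change. On the breaking side, C9-C7 reaches half of its change at 35% of that stretch.

What remains is the product end. There we look at C9 once again, at its distance to C8 and to C7, and at the energy that is still left: 96% into the stretch of the path in which the bonds change, the electronic energy at B3LYP-D3(BJ)/def2-SVP in the gas phase stands at 2.7 kcal/mol above the minimum at the reactant end of the path; C9-C8 is 1.80 Å long (bond order 0.85), C9-C7 is 2.74 Å long (0.02).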